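`CC(C)[c:6]1[n:3][n:8][n:4](-c2ccccc2)[n:2]1`

Isopropyl on C6, phenyl on N4: those are the groups on the reacting atoms of this step, `CC(C)[c:6]1[n:3][n:8][n:4](-c2ccccc2)[n:2]1>>CC(C)[C:6]#[N+:2][N-:4]c1ccccc1.[N:3]#[N:8]`.

The step drawn here, read from left to right, is a loss of dinitrogen from a 2-substituted tetrazole to a nitrile imine.

The reactant `CC(C)[c:6]1[n:3][n:8][n:4](-c2ccccc2)[n:2]1` is one neutral molecule, a five-membered ring of one carbon and four nitrogens. Going round it by label: C6, N3, N8, N4, N2, and back to C6. C6 is the only ring carbon, and the isopropyl group is attached to it through its central carbon, which holds one hydrogen and two methyl groups. The phenyl ring is attached to N4 through one of its carbons. N2, N3 and N8 carry no substituent.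

Two bonds break: C6-N3 and N4-N8. Those two cuts open the ring and split the molecule in two. N3 and N8 make up one product, dinitrogen, `[N:3]#[N:8]`, with N3-N8 drawn as a triple bond. The other product, `CC(C)[C:6]#[N+:2][N-:4]c1ccccc1`, is an open chain running C6, N2, N4, and C6-N2 is drawn as a triple bond in it. That chain has formal charges that the reactant's drawing lacks: plus on N2, minus on N4, neutral overall. The new features on the product side are those two triple bonds and that pair of charges, and both are drawn between atoms that were already neighbours in the ring.

Energies, geometries and harmonic frequencies alike come from B3LYP-D3(BJ)/def2-SVP, gas phase; in this class one molecule becomes two; for both reaction energies the reactant side's energy is taken off the product side's: a difference between the separate, relaxed molecules of the two sides; each species counts as an ideal gas at 1 atm, 298.15 K.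

In electronic energy the reaction energy is 21.7 kcal/mol, in free energy 5.5 kcal/mol: this step's correction comes to -16.2 kcal/mol.

The entropy term alone comes to -13.1 kcal/mol: two molecules move and turn freely where one did, and what was vibration is now free motion; zero-point energy and thermal enthalpy make up the other -3.1 kcal/mol of the correction.

Over 8,144 computed steps of every class in which one molecule becomes two (up to 24 non-hydrogen atoms), the median of the corrections is -15.1 kcal/mol and four in five fall between -17.1 kcal/mol and -13.3 kcal/mol; for a similar step of a class not counted here: take 15.1 kcal/mol off its electronic reaction energy; margin 2.0 kcal/mol. The margin is too narrow for some kinds of splitting, though, which take off about 18 kcal/mol.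

Counting this class alone, 274 steps give a median correction of -16.5 kcal/mol, four in five between -17.2 kcal/mol and -15.7 kcal/mol; the step told here stands inside that range.

On a further step of the class the estimate of the reaction energy in free energy is its electronic reaction energy less 16.5 kcal/mol, give or take 0.8 kcal/mol, as far as that range reaches from the median; such a margin covers the correction alone and says nothing of how accurate either reaction energy is.

The coarser rule, worked on this step, gives 6.6 kcal/mol where the calculation has 5.5 kcal/mol: 1.1 kcal/mol apart, inside the coarser rule's margin of 2.0 kcal/mol.

By the class's rule the estimate is 21.7 kcal/mol less 16.5 kcal/mol, or 5.2 kcal/mol: a gap of 0.3 kcal/mol to the computed 5.5 kcal/mol, inside that rule's margin of 0.8 kcal/mol; the nearer estimate is the class's.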